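`C[C:1](=O)[O:6]/[C:3](C)=[CH:2]\[C:7](c1ccccc1)=[O:5]`

When the group on C7 changes in this transfer of C1 from one oxygen to the other, what happens to the barrier, and what else changes from member to member?

Start with the drawn atoms, and take the phenyl member as the example: `C[C:1](=O)[O:6]/[C:3](C)=[CH:2]\[C:7](c1ccccc1)=[O:5]>>C[C:1](=O)[O:5]/[C:7](c1ccccc1)=[CH:2]\[C:3](C)=[O:6]`. C1 bears a methyl group and a doubly bonded oxygen of its own, and in the reactant it is bonded to O6. O6 sits on C3, and C3 also carries a methyl group. C3 is doubly bonded to C2, a carbon with one hydrogen. C2 is joined to C7, and C7 carries O5 as a doubly bonded oxygen. So C1 travels between two oxygens, at the two ends of the chain that runs from O6 through C3 and C2 to C7 and O5.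

All twelve members share these bond changes. O5-C1 forms and O6-C1 breaks. C7-C2 rises to a double bond, and C3-O6 rises to a double bond. O5-C7 drops to a single bond, and C2-C3 drops to a single bond. The methyl groups on C1 and C3 stand in every member.

What differs is the one group on C7, and it is bonded directly to the carbon that carries O5. Every such group is joined to C7 through a carbon atom, so we can sort the members by what that carbon carries. In the first set it bears only carbon and hydrogen, with no double bond or ring oxygen nearby: the tert-butyl group of `CC(=O)O/C(C)=C\C(=O)C(C)(C)C`, where it carries three methyl groups, the isopropyl group, where it carries two methyl groups and a hydrogen, and the cyclobutyl group, where it belongs to a ring of carbons.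

In the second set it is a member of a ring drawn with alternating double bonds. The phenyl ring is all carbon. The 2-furyl ring is joined through a carbon bonded to the ring oxygen, and the 3-furyl ring through a carbon with one ring carbon between it and that oxygen. The oxazol-2-yl ring is joined through the carbon that lies between its nitrogen and its oxygen.

In the third set it carries a further group that holds a heteroatom. The difluoromethyl group has two fluorines on that carbon. The acetoxymethyl and methoxymethyl groups are methylene ends bonded to oxygen. The cyanomethyl group is a methylene end bonded to a cyano group, and the (methoxycarbonyl)methyl group of `COC(=O)CC(=O)/C=C(/C)OC(C)=O` is a methylene end bonded to an ester group.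

So how high is the climb for each of these? Energies are given in electronic energy at ωB97M-V/def2-TZVP//B3LYP-D3(BJ)/def2-SVP in the gas phase, unless something else is named, and a barrier is counted from the reactant at its lowest located minimum.

Begin with a pair from the third and first sets: the barrier in electronic energy above the reactant at its lowest located minimum at ωB97M-V/def2-TZVP//B3LYP-D3(BJ)/def2-SVP in the gas phase for the tert-butyl member, 13.8 kcal/mol, is lower than that for the acetoxymethyl member, 15.1 kcal/mol. Now put a ring of the second set beside the fluorine-bearing group: the barrier in electronic energy above the reactant at its lowest located minimum at ωB97M-V/def2-TZVP//B3LYP-D3(BJ)/def2-SVP in the gas phase for the phenyl member, 13.6 kcal/mol, is lower than that for the difluoromethyl member, 15.5 kcal/mol. Inside the first set, the barrier in electronic energy above the reactant at its lowest located minimum at ωB97M-V/def2-TZVP//B3LYP-D3(BJ)/def2-SVP in the gas phase for the isopropyl member, 14.5 kcal/mol, and that for the cyclobutyl member, 13.9 kcal/mol, are about the same. The two furyl rings are joined through different ring carbons, and the barrier in electronic energy above the reactant at its lowest located minimum at ωB97M-V/def2-TZVP//B3LYP-D3(BJ)/def2-SVP in the gas phase for the 2-furyl member, 14.3 kcal/mol, and that for the 3-furyl member, 14.1 kcal/mol, are about the same. An oxygen-bearing methylene end can stand beside the ring with nitrogen: the barrier in electronic energy above the reactant at its lowest located minimum at ωB97M-V/def2-TZVP//B3LYP-D3(BJ)/def2-SVP in the gas phase for the methoxymethyl member, 15.0 kcal/mol, and that for the oxazol-2-yl member, 15.6 kcal/mol, are about the same. Next comes a barrier of 14.7 kcal/mol in electronic energy above the reactant at its lowest located minimum at ωB97M-V/def2-TZVP//B3LYP-D3(BJ)/def2-SVP in the gas phase for the cyanomethyl member. To complete the set, the highest barrier in electronic energy above the reactant at its lowest located minimum at ωB97M-V/def2-TZVP//B3LYP-D3(BJ)/def2-SVP in the gas phase in the series is 16.9 kcal/mol, for the (methoxycarbonyl)methyl member. Between them the twelve groups span a range of 3.3 kcal/mol between the lowest and the highest value of the barrier in electronic energy above the reactant at its lowest located minimum at ωB97M-V/def2-TZVP//B3LYP-D3(BJ)/def2-SVP in the gas phase in the series.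

What else changes from member to member? Take one quantity at a time, and begin at the saddle point itself. How evenly are the two carbon-oxygen bonds at C1 exchanged there? Bond orders are Wiberg bond orders in the IAO basis, at B3LYP-D3(BJ)/def2-SVP. The transition state is central in all twelve members.

Three groups can show the detail. O5-C1 has covered 48% of the way to its product bond order at the transition state of the (methoxycarbonyl)methyl member, and O6-C1 has covered 55% of the way to its product bond order. O5-C1 has covered 48% of the way to its product bond order at the transition state of the tert-butyl member, and O6-C1 has covered 51% of the way to its product bond order. O5-C1 has covered 46% of the way to its product bond order at the transition state of the difluoromethyl member, and O6-C1 has covered 55% of the way to its product bond order.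

And the distances from C1 to its two oxygens at that point? One saddle point has lengths of 1.73 Å for O5-C1 and 1.73 Å for O6-C1 at the transition state of the tert-butyl member, another has lengths of 1.77 Å for O5-C1 and 1.78 Å for O6-C1 at the transition state of the difluoromethyl member, and a third has lengths of 1.74 Å for O5-C1 and 1.77 Å for O6-C1 at the transition state of the (methoxycarbonyl)methyl member.

Now the two sides of the reaction. The drawn product puts the varied group on the carbon whose oxygen holds C1, and the doubly bonded oxygen now stands on C3, beside its methyl group. What does that exchange come to in energy? The calculation gives a reaction energy for the tert-butyl member of -0.6 kcal/mol in electronic energy between the separate, relaxed molecules of the two sides at ωB97M-V/def2-TZVP//B3LYP-D3(BJ)/def2-SVP in the gas phase. Beside it stands a reaction energy for the phenyl member of 0.3 kcal/mol in electronic energy between the separate, relaxed molecules of the two sides at ωB97M-V/def2-TZVP//B3LYP-D3(BJ)/def2-SVP in the gas phase. Next comes a reaction energy for the acetoxymethyl member of 1.3 kcal/mol in electronic energy between the separate, relaxed molecules of the two sides at ωB97M-V/def2-TZVP//B3LYP-D3(BJ)/def2-SVP in the gas phase. Then there is a reaction energy for the (methoxycarbonyl)methyl member of 1.7 kcal/mol in electronic energy between the separate, relaxed molecules of the two sides at ωB97M-V/def2-TZVP//B3LYP-D3(BJ)/def2-SVP in the gas phase.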